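Question: for the rearrangement `C[Si](C)(C)C/[CH:3]=[CH:2]\[CH2:6][O:8][CH:5]=[CH2:7]>>C[Si](C)(C)C[C@H:3]([CH2:7][CH:5]=[O:8])[CH:2]=[CH2:6]`, taken through the boat-shaped ring of six reacting atoms, say how the bonds change along the path, where the transition state lies and what the climb costs.

Start from the structures as drawn. The reactant `[CH2:7]=[CH:5][O:8][CH2:6]/[CH:2]=[CH:3]\C[Si](C)(C)C` holds an ether oxygen, O8, between two unsaturated fragments. On one side O8 is bonded to C5, which is doubly bonded to the terminal methylene C7. On the other side O8 is bonded to the methylene C6, which is joined to C2, and C2 is doubly bonded to C3. C3 bears a methylene group that carries the trimethylsilyl group. In the product `[CH2:6]=[CH:2][C@@H:3]([CH2:7][CH:5]=[O:8])C[Si](C)(C)C` the bond C7-C3 forms and the bond O8-C6 breaks. C5-O8 rises to a double bond, giving the aldehyde, and C6-C2 rises to a double bond, giving the terminal alkene. C7-C5 drops to a single bond, and C2-C3 drops to a single bond. C3 becomes a stereocentre with four different neighbours.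

What would one expect from these structures alone? The forecaster reasoned that the six atoms make up one cyclic array in which bond making and bond breaking overlap, so the path should run in a single stage with no intermediate. It reasoned that oxygen and the silicon-bearing group on C3 could each support developing positive character (a mistake for the oxygen, whose fragment takes on negative, enolate-like character as O8-C6 breaks), so the carbon-oxygen bond should stretch before the new carbon-carbon bond takes hold. The forecaster judged the reaction to be moderately exothermic, and it expected a transition state near the middle of the path. The forecaster thought the boat shape would cost extra over a chair, so the barrier should lie somewhat above a usual chair value.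

Now the path itself, from the reactant end. Two conventions are needed: energies are given in electronic energy at B3LYP-D3(BJ)/def2-SVP in the gas phase, unless something else is named, and a barrier is counted from the minimum at the reactant end of the path; and by bond order is meant the Wiberg bond order in the IAO basis. The place to look near the start of the stretch is the pair O8-C6 and C7-C3: 23% into the stretch of the path in which the bonds change, the electronic energy at B3LYP-D3(BJ)/def2-SVP in the gas phase stands at 28.4 kcal/mol above the minimum at the reactant end of the path; C7-C3 is 2.68 Å long (bond order 0.10), O8-C6 is 1.82 Å long (0.60). How are the changes spread over the path? The blind forecast that the path would run in one stage holds: along the path the bonds change in one stage. For the two bonds that are made and broken, the forecast that O8-C6 would change before C7-C3 along the path holds: along the path O8-C6 changes before C7-C3.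

Next comes the top of the profile. In the calculation, the transition state lies at 42% of the stretch of the path in which the bonds change. On its character, the blind forecast that the transition state would be central holds: judged by how far the bond changes have come, the transition state is central. The climb to this point is a barrier in electronic energy above the minimum at the reactant end of the path at B3LYP-D3(BJ)/def2-SVP in the gas phase that comes to 32.1 kcal/mol. A single-point energy on the same geometries yields a barrier in electronic energy above the minimum at the reactant end of the path at ωB97M-V/def2-TZVP//B3LYP-D3(BJ)/def2-SVP in the gas phase that comes to 38.6 kcal/mol. Set against the path's own value, the blind forecast of 34.0 kcal/mol for the barrier in electronic energy above the minimum at the reactant end of the path at B3LYP-D3(BJ)/def2-SVP in the gas phase came out 1.9 kcal/mol too high, which counts as a hit.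

Beyond the top, what remains to look at is the closing contact between C7 and C3 and the gap between O8 and C6 near the product end: 96% into the stretch of the path in which the bonds change, the electronic energy at B3LYP-D3(BJ)/def2-SVP in the gas phase stands at 7.9 kcal/mol above the minimum at the reactant end of the path; C7-C3 is 1.78 Å long (bond order 0.86), O8-C6 is 2.52 Å long (0.02).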